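I start with the drawing: `COC(=O)[C:2]1=[CH:4][C@H:3]2[C@H](NC(C)=O)C[C@@H:1]1[O:9][C:7]2=O>>COC(=O)[C:2]1=[CH:1]C[C@@H](NC(C)=O)[CH:3]=[CH:4]1.O=[C:7]=[O:9]`. C2 carries the ester group and is drawn double to C4. C1 carries the bridge oxygen O9. C3 carries the bridge carbon C7, the lactone carbonyl. The acetamido group sits on the ring carbon next to C3, and a methylene group sits next to C1. So I have a six-membered carbocycle bridged by a lactone unit.

I commit to the bond changes now. C1-O9 breaks. C3-C7 breaks. C7 leaves with O9 as carbon dioxide, and O9-C7 rises to a double bond. C3-C4 rises to a double bond, C2-C1 rises to a double bond, and C4-C2 drops to a single bond. The step drawn here, read from left to right, is a retro-Diels-Alder loss of carbon dioxide from the bicyclic adduct of a 2-pyrone and an alkene.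

I turn to what a forecaster would say from the structures alone. The forecaster reasoned that a real push would be needed, with two bonds loosening at once. It reasoned that the release of carbon dioxide would give only a moderate pull. The forecaster argued that the carbon-oxygen bond would be the weaker and more polar one. It reasoned that the carboxyl fragment would take on carboxylate character as that bond stretched. The forecaster pictured positive character left at C1 and spread into the alkene of C2 and C4. C1-O9 should lengthen first and further, and C3-C7 should follow in the same motion. There should be one concerted stage and no intermediate. Both bonds should be considerably elongated at the saddle point, so the transition state should be central.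

I go along the path now. What follows is electronic energy at B3LYP-D3(BJ)/def2-SVP in the gas phase wherever nothing else is named, with each barrier counted from the minimum at the reactant end of the path. Charges are IAO charges and bond orders are Wiberg bond orders in the IAO basis. I watch C3-C7 and C1-O9. 3% into the stretch of the path in which the bonds change, the electronic energy at B3LYP-D3(BJ)/def2-SVP in the gas phase stands at 8.0 kcal/mol above the minimum at the reactant end of the path; C3-C7 is 1.54 Å long (bond order 0.91), C1-O9 is 1.62 Å long (0.80). I read C3-C7 and C1-O9 again further on. 50% into that stretch the energy stands at 29.2 kcal/mol; C3-C7 is 1.79 Å long (bond order 0.60), C1-O9 is 2.17 Å long (0.28). The point at 50% of that stretch is not the path's end: its energy stands 38.2 kcal/mol above the minimum at the product end of the path. The calculation gives a -9.0 kcal/mol reaction energy in electronic energy between the minima at the two ends of the path at B3LYP-D3(BJ)/def2-SVP in the gas phase.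

How high is the barrier? The calculation offers a barrier of 35.9 kcal/mol in electronic energy above the minimum at the reactant end of the path at ωB97M-V/def2-TZVP//B3LYP-D3(BJ)/def2-SVP in the gas phase. The path itself shows a barrier of 29.2 kcal/mol in electronic energy above the minimum at the reactant end of the path at B3LYP-D3(BJ)/def2-SVP in the gas phase. The blind forecast of 31.0 kcal/mol for the barrier in electronic energy above the minimum at the reactant end of the path at B3LYP-D3(BJ)/def2-SVP in the gas phase was 1.8 kcal/mol too high, which counts as a hit.

Do C1-O9 and C3-C7 change together or one after the other? The blind forecast that C1-O9 would change before C3-C7 along the path holds: along the path C1-O9 changes before C3-C7. C1-O9 is half changed at 38% of the stretch of the path in which the bonds change, and C3-C7 is half changed at 59% of that stretch.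

Where does the transition state lie? The transition state lies at 52% of that stretch. At the transition state, C1-O9 is further along than C3-C7. For the saddle point as a whole, the blind forecast that the transition state would be central holds: judged by how far the bond changes have come at the transition state, 54% on average (under 40% early, over 60% late), the transition state is central; the per cent of the stretch says where it lies on the way, which is another measure. The blind forecast that the path would run in one stage holds: the path runs in one stage.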